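On the nitrone `C/[N+:9]([O-:4])=[CH:5]/C1CC1` a cyclopropyl group sits on C5 and a methyl group on N9; N9 carries the formal positive charge and O4 the formal negative one. On the alkyne `FC(F)[C:8]#[CH:7]` a difluoromethyl group sits on C8, and C7 is the terminal carbon, carrying a hydrogen. The step as drawn is `C/[N+:9]([O-:4])=[CH:5]/C1CC1.FC(F)[C:8]#[CH:7]>>C[N:9]1[O:4][CH:7]=[C:8](C(F)F)[C@@H:5]1C1CC1`. As drawn, from left to right, this step is a 1,3-dipolar cycloaddition of a nitrone to an alkyne. The nitrone contributes the three-atom chain C5, N9 and O4, and the alkyne contributes its two carbons, C7 and C8. The alkyne is unsymmetrical, so the drawing fixes an orientation: C5 meets the substituted carbon C8, and O4 meets the terminal carbon C7. Two bonds form, C5-C8 and O4-C7, and each of them links one starting molecule to the other. C5-N9, the double bond of the nitrone, drops to a single bond. C8-C7, a triple bond in the alkyne, stands as a double bond in the product. The product `C[N:9]1[O:4][CH:7]=[C:8](C(F)F)[C@@H:5]1C1CC1` is one molecule built on a five-membered ring of C5, N9, O4, C7 and C8. N9 and O4 are both neutral in its drawing. The cyclopropyl and difluoromethyl groups stand on neighbouring ring atoms, C5 and C8. C5 is a stereocentre in the product, drawn with a single configuration. In this class two molecules become one; geometries, harmonic frequencies and energies are all computed at B3LYP-D3(BJ)/def2-SVP in the gas phase; each reaction energy is the difference between the separate, relaxed molecules of the two sides: what the product side has, less what the reactant side has; each species counts as an ideal gas at 1 atm, 298.15 K. The electronic reaction energy of this step, -55.6 kcal/mol, becomes -37.7 kcal/mol in free energy: the correction amounts to +17.9 kcal/mol. By itself the entropy term is +14.9 kcal/mol: of two molecules' translation and rotation only one molecule's is left in the product; zero-point energy and thermal enthalpy make up the other +3.0 kcal/mol of the correction. Class aside, over 22,021 computed steps in which two molecules become one, none larger than 28 non-hydrogen atoms, around a median of +18.1 kcal/mol, four in five of the corrections lie from +16.1 kcal/mol to +19.7 kcal/mol; for a similar step of a class not counted here: add 18.1 kcal/mol to its electronic reaction energy; margin 2.0 kcal/mol. That count is mostly of cycloadditions, though, and a whole class of any kind can lie outside its margin, often at about 15 kcal/mol. For the 422 steps counted in this class alone the correction has a median of +16.9 kcal/mol and spans +15.4 kcal/mol to +18.3 kcal/mol in four cases of five; this step lies inside that range. The class's rule gives a further step's reaction energy in free energy as its electronic reaction energy plus 16.9 kcal/mol, give or take 1.5 kcal/mol, as far as that range reaches from the median; it is the correction's spread that the margin measures: how accurate the reaction energy is at this level is another matter. For this step the count of molecules alone leads to -37.5 kcal/mol, the calculation to -37.7 kcal/mol: a gap of 0.2 kcal/mol, inside the count's margin of 2.0 kcal/mol. With the class's median instead, -55.6 kcal/mol plus 16.9 kcal/mol makes -38.7 kcal/mol, 1.0 kcal/mol away from the computed -37.7 kcal/mol, inside the class's margin of 1.5 kcal/mol; on this step the rule by the count of molecules is the closer of the two.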